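`CO[C:9](=O)[C@:6]1(C)[CH:7]=[CH:4][CH:5]=[C:3]1C>>CO[C:9](=O)[C@H:7]1[C:6](C)=[C:3](C)[CH:5]=[CH:4]1`

`CO[C:9](=O)[C@@:6]1(C)[CH:7]=[CH:4][CH:5]=[C:3]1OC(C)C>>CO[C:9](=O)[C@@H:7]1[C:6](C)=[C:3](OC(C)C)[CH:5]=[CH:4]1`

The pair shown is made of two reactions of a single class: from left to right as drawn, a [1,5]-sigmatropic shift of an acyl group around a cyclopentadiene ring each time.

The single change between the two structures is the group on C3: a methyl group in the methyl member, and an isopropoxy group, attached through its oxygen, in the isopropoxy member. On the left-hand side of each reaction stands a five-membered carbon ring with two double bonds. These lie between C7 and C4 and between C5 and C3. C6 is the saturated ring carbon, and it carries a methyl group and the methyl ester group, whose carbonyl carbon is C9. On the right-hand side stands an isomer in which the ester group sits on C7, now the saturated ring carbon. The new bond C9-C7 forms, and C9-C6 breaks. C6-C3 rises to a double bond, and so does C4-C5. C7-C4 drops to a single bond, and so does C5-C3. On the left-hand side, the changed group stands on C3, an atom whose ring bonds change, and C3 is next to C6, the atom that holds C9. On the right-hand side, it stands on the same atom, which is now further off from C9: C6 lies between C3 and C7.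

The four reaction energies are electronic energies, computed for the gas phase; for both members the reaction energy is taken between the reactant and the product, each at its lowest located minimum, right-hand side less left-hand side; the same structures, those optimised at B3LYP-D3(BJ)/def2-SVP, are used at both levels; reaction energies are ranked with their signs, the more negative being the lower, and not ranked at 1.0 kcal/mol or less apart.

At M06-2X/def2-TZVP the reaction energy of the methyl member is -2.1 kcal/mol and that of the isopropoxy member -0.5 kcal/mol; the methyl member's reaction energy is the lower of the two, by 1.6 kcal/mol.

The methyl member has a reaction energy of -2.0 kcal/mol at ωB97M-V/def2-TZVP, the isopropoxy member one of -0.2 kcal/mol; the two differ by 1.8 kcal/mol, with the methyl member the lower.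

On paper, the isopropoxy member's reaction forwards and the methyl member's backwards add up to an exchange, whose energy is the isopropoxy member's reaction energy less the methyl member's.

The methyl member's reaction energy shifts by +0.1 kcal/mol between M06-2X/def2-TZVP and ωB97M-V/def2-TZVP; the isopropoxy member's shifts by +0.3 kcal/mol: the difference goes from +1.6 kcal/mol to +1.8 kcal/mol, a change of 0.2 kcal/mol.

From 129 reactions of this class 155 pairs were formed and counted: this change of level shifts a reaction energy by 0.2 kcal/mol and the difference within a pair by 0.1 kcal/mol, median sizes; in eight pairs out of ten the difference changes by at most 0.3 kcal/mol; 61 pairs can be ranked at M06-2X/def2-TZVP, and at ωB97M-V/def2-TZVP the ranking is unchanged in 58, reversed in none and lost, as too close, in 3; this pair was itself counted.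

In the case of one more pair from this class, estimate the difference at ωB97M-V/def2-TZVP by the one at M06-2X/def2-TZVP; eight times out of ten the two lie within 0.3 kcal/mol; the lower member stays the lower in 58 of 61 pairs that can be ranked; one reaction energy alone shifts by 0.2 kcal/mol in the median, at least double the 0.1 kcal/mol of a difference; agreement between the two settings is counted; the accuracy of either level is a separate matter.

Held against that rule, this pair's difference changes by 0.2 kcal/mol, within the rule's 0.3 kcal/mol; and the methyl member keeps the lower reaction energy from M06-2X/def2-TZVP to ωB97M-V/def2-TZVP.

How often such an estimate holds was counted on some computed cases of the class; for further cases it may hold less often.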